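Two bonds change in `c1ccc(cc1)C[N:5]1[C@@H]2C[C@H](C1)CC(c1cc3ccccc3nc1)=C2.[Br:2][CH2:9]C=C>>C=C[CH2:9][N@@+:5]1(Cc2ccccc2)C[C@@H]2CC(c3cnc4ccccc4c3)=C[C@H]1C2.[Br-:2]`: N5-C9 forms and C9-Br2 breaks. In kind, the step is a halide displacement at carbon by a tertiary amine.

What sits on the reacting atoms? In the substrate, N5 is bonded to three carbons: the methylene carbon of a benzyl group and two carbons of the bicyclic ring system. It bears no hydrogen. In the allyl bromide, C9 is a methylene carbon bonded to Br2 and to the vinyl group. In the product, N5 is bonded to four carbons and carries a formal positive charge, and Br2 stands alone as bromide. The ring double bond and the quinoline ring are drawn the same on both sides.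

How far apart are the reacting atoms at the saddle point? The allyl bromide shows a C9-Br2 separation of 1.96 Å at the start of the path, and the two reacting bonds have lengths of 2.00 Å for N5-C9 and 2.56 Å for C9-Br2 at the transition state. Set beside these stands an N5-C9 distance of 1.52 Å at the product end of the path.

How much bonding do these distances carry? Here GFN2-xTB yielded the Wiberg bond orders and the charges. The two bonds stand at N5-C9 with a bond order of 0.36 at the saddle point and C9-Br2 with a bond order of 0.44.

Which partner gives electrons? Of the two, the substrate has given up charge at the transition state, and the allyl bromide has taken up charge at the saddle point.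

How high is the step, then? The source of the structures and energies is OrbMol v2, which is a neural network potential. Barriers count from the partners' complex, in gas-phase free energy (low modes after Grimme, at 298 K and 1 atm), except where stated. For the two partners, the calculation arrives at a barrier of 29.5 kcal/mol. The path started from a single starting conformer. The potential was trained to match ωB97M-V in def2-TZVPD.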